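`CC(C)/[CH:9]=[S+:4]/[O-:2].COC(=O)CC[C:7]#[CH:1]>>COC(=O)CC[C:7]1=[CH:1][O:2][S:4][C@@H:9]1C(C)C`

`CC(C)/[CH:9]=[S+:4]/[O-:2].COC(=O)OC[C:7]#[CH:1]>>COC(=O)OC[C:7]1=[CH:1][O:2][S:4][C@H:9]1C(C)C`

Read from left to right, both reactions drawn here are of one class: each is a 1,3-dipolar cycloaddition of a sulfine (a thiocarbonyl oxide) to an alkyne.

Both reactions start from the same sulfine: C9 bears an isopropyl group and one hydrogen and is doubly bonded to S4, which carries a formal positive charge and is bonded to O2, which carries a formal negative charge. The partner in each case is a terminal alkyne, with the hydrogen-bearing carbon C1 triply bonded to the internal carbon C7 and C7 bonded to a methylene carbon. In both reactions two new bonds form: C9-C7 joins the sulfine carbon to the internal alkyne carbon, and O2-C1 joins the sulfine oxygen to the terminal alkyne carbon. C9-S4 drops to a single bond and C7-C1 drops to a double bond. The one group that differs stands on the methylene carbon attached to C7. The (methoxycarbonyl)methyl member has a second methylene there, carrying a methyl ester; the methoxycarbonyloxy member has an oxygen there, carrying the carbonyl of a methyl carbonate. C7 gains a bond, and the changed group sits one atom away from it, on its neighbour. Each product is a five-membered ring of C7, C1, O2, S4 and C9, with S4 bonded to O2, a double bond between C7 and C1, the isopropyl group on C9 and the side chain on C7.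

Electronic energy and the gas phase apply to every barrier here; which barrier is the lower is said only for gaps over 1.0 kcal/mol; a barrier means, for both members, the height above the separated molecules; one set of geometries, from B3LYP-D3(BJ)/def2-SVP, serves both levels.

The barriers at M06-2X/def2-TZVP are 23.6 kcal/mol for the (methoxycarbonyl)methyl member and 21.8 kcal/mol for the methoxycarbonyloxy member: the two lie 1.8 kcal/mol apart, and the methoxycarbonyloxy member has the lower barrier.

At ωB97M-V/def2-TZVP, the (methoxycarbonyl)methyl member has a barrier of 23.0 kcal/mol and the methoxycarbonyloxy member one of 21.1 kcal/mol: the methoxycarbonyloxy member has the lower barrier, by 1.9 kcal/mol.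

The change from M06-2X/def2-TZVP to ωB97M-V/def2-TZVP moves the (methoxycarbonyl)methyl member's barrier by -0.6 kcal/mol and the methoxycarbonyloxy member's by -0.7 kcal/mol; the methoxycarbonyloxy member's barrier less the (methoxycarbonyl)methyl member's makes a gap of -1.8 kcal/mol before the change and of -1.9 kcal/mol after, a move of 0.1 kcal/mol.

Over 566 counted pairs, made of 461 reactions of this class, by size, the median move is 0.6 kcal/mol for a barrier and 0.2 kcal/mol for a gap, and eight gaps of ten move by 0.5 kcal/mol or less; of the 259 pairs whose gap is called at M06-2X/def2-TZVP, the order at ωB97M-V/def2-TZVP is the same in 251, the reverse in none and too close to call in 8; this pair is among those counted.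

As for a further pair of this class, carry the gap over from M06-2X/def2-TZVP to ωB97M-V/def2-TZVP unchanged and allow 0.5 kcal/mol, which covers eight cases of ten; the barriers themselves move at least twice as far: 0.6 kcal/mol in the median against 0.2 kcal/mol; none of these numbers says how accurate either level is.

With 0.1 kcal/mol, the move of this pair's gap lies within the allowance of 0.5 kcal/mol; the pair's order holds: the methoxycarbonyloxy member has the lower barrier at M06-2X/def2-TZVP and at ωB97M-V/def2-TZVP.

How often such an estimate holds was counted on some computed cases of the class; for further cases it may hold less often.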